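`COC(=O)[C:9](C(C)=O)=[N+:8]=[N-:4].C[C:2]#[C:5]c1ccco1`

Two bonds have to be made, C9-C2 and N4-C5, in the reaction `COC(=O)[C:9](C(C)=O)=[N+:8]=[N-:4].C[C:2]#[C:5]c1ccco1>>COC(=O)[C@:9]1(C(C)=O)[N:8]=[N:4][C:5](c2ccco2)=[C:2]1C`. No bond is lost outright: C9-N8 drops to a single bond, and C2-C5 drops from a triple bond to a double bond.

Read the partners atom by atom. The diazo unit runs C9, N8, N4, with a positive formal charge on N8 and a negative one on N4. C9 carries an ester group and an acetyl group and has no hydrogen. The two alkyne carbons differ as well: C2 carries a methyl group and C5 carries a furan ring. C9 meets the carbon with the methyl group, and N4 meets the carbon with the furan ring.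

The product `COC(=O)[C@:9]1(C(C)=O)[N:8]=[N:4][C:5](c2ccco2)=[C:2]1C` holds a five-membered ring. Going round it, the atoms are C9, N8, N4, C5 and C2. C9 now has four single bonds, to the ester carbon, the acetyl carbon, N8 and C2, and the drawing makes it a stereocentre. The formal charges of the diazo unit are gone, and the carbon-carbon double bond of the ring joins C5 and C2. The ester, acetyl, methyl and furan groups pass through the step unchanged.

The step drawn here, read from left to right, is a 1,3-dipolar cycloaddition of a diazo compound to an alkyne.

For the numbers that come next, unless something else is named, barriers are counted from the complex of the two partners and given in electronic energy, in the gas phase, at B3LYP-D3(BJ)/def2-SVP. Also, charges are IAO charges and bond orders are Wiberg bond orders in the IAO basis.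

Along the path the bonds change in one stage.

Where does the transition state lie? 36% of the stretch of the path in which the bonds change lies before the transition state.

How far have the bond changes come there? Judged by how far the bond changes have come at the transition state, 28% on average (under 40% early, over 60% late), the transition state is early; the per cent of the stretch says where it lies on the way, which is another measure.

How high is the climb from the complex to that saddle point? The calculation gives a barrier that comes to 27.2 kcal/mol in electronic energy above the complex of the two partners at B3LYP-D3(BJ)/def2-SVP in the gas phase. Beside it stands a barrier that comes to 28.8 kcal/mol in electronic energy above the complex of the two partners at ωB97M-V/def2-TZVP//B3LYP-D3(BJ)/def2-SVP in the gas phase.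

How long are C9-C2 and N4-C5 at the transition state? The point at 36% of the stretch of the path in which the bonds change has an electronic energy at B3LYP-D3(BJ)/def2-SVP in the gas phase of 27.2 kcal/mol above the complex of the two partners, with 2.31 Å for C9-C2 (bond order 0.27), 2.15 Å for N4-C5 (0.32).

Then look again at C9-C2 and N4-C5: the point at 98% of that stretch has an energy of -17.5 kcal/mol, with 1.58 Å for C9-C2 (bond order 0.94), 1.50 Å for N4-C5 (1.03).

The point at 98% of that stretch is not the path's end: its energy stands 15.3 kcal/mol above the minimum at the product end of the path. The step has a -32.8 kcal/mol reaction energy in electronic energy between the minima at the two ends of the path at B3LYP-D3(BJ)/def2-SVP in the gas phase.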